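`O1[CH-:2][NH+:1]=[N:8][CH2:6]1`

Let us take this case slowly, and you can keep the drawing in front of you as we go. Two bonds carry the event: C2-H6 forms, and C6-H6 breaks. Here is the whole reaction with its labels: `O1[CH-:2][NH+:1]=[N:8][CH2:6]1>>O1[CH2:2][NH:1][N:8]=[CH:6]1`.

Look at the starting ring, `O1[CH-:2][NH+:1]=[N:8][CH2:6]1`. It has five members: an oxygen atom, C2, N1, N8 and C6. C2 is drawn with a negative formal charge, and its neighbour N1 with a positive one. Where does H6 sit? On C6, on the other side of the ring oxygen from C2. In the product, `O1[CH2:2][NH:1][N:8]=[CH:6]1`, both formal charges are gone and the former H6 sits on C2. The drawing changes in two further places. C2-N1 is drawn single on both sides, so I leave it alone. The double bond of the drawing moves: it stands between N1 and N8 at the start, whereas C6-N8 rises to a double bond in the product.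

Which atoms take part in the transfer itself? The reacting atoms form a ring of four atoms at the transition state.

So you have questions to carry along the path. How high is the climb? Where on the path does the transition state lie? And where does H6 stand between its two carbon atoms at each point we stop at?

Two conventions come in now, and then we walk. For energies, what follows is electronic energy at B3LYP-D3(BJ)/def2-SVP in the gas phase wherever nothing else is named, with each barrier counted from the minimum at the reactant end of the path. For the bonding, the bond orders are of Wiberg's kind, in the IAO basis and the charges are IAO charges.

Start from the reactant end and keep your eye on H6 and its two carbon partners. The calculation gives a stop on the way up: at 28% of the stretch of the path in which the bonds change the electronic energy at B3LYP-D3(BJ)/def2-SVP in the gas phase is 26.8 kcal/mol above the minimum at the reactant end of the path, with C2-H6 at 1.79 Å (bond order 0.18), C6-H6 at 1.28 Å (0.72).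

What do you look at next? The same two distances and the same two bond orders, now close to the top of the profile. Where is that top? According to the calculation, the transition state lies at 48% of the stretch of the path in which the bonds change. By the same calculation, judged by how far the bond changes have come, the transition state is central.

Now take a stop just beyond it and read off where H6 stands between C6 and C2. The calculation finds that at 52% of the stretch of the path in which the bonds change the electronic energy at B3LYP-D3(BJ)/def2-SVP in the gas phase is 33.1 kcal/mol above the minimum at the reactant end of the path, with C2-H6 at 1.57 Å (bond order 0.45), C6-H6 at 1.51 Å (0.42).

Does the profile hold any second event between the two ends? In the calculation, the path has a single stage.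

That leaves the height of the climb. For the path we have just walked, the calculation gives a barrier of 33.4 kcal/mol in electronic energy above the minimum at the reactant end of the path at B3LYP-D3(BJ)/def2-SVP in the gas phase. On the same geometries, the second treatment gives a barrier of 31.7 kcal/mol in electronic energy above the minimum at the reactant end of the path at ωB97M-V/def2-TZVP//B3LYP-D3(BJ)/def2-SVP in the gas phase.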